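Start with what sits on the reacting atoms in `C1CO[B:9]([CH2:1][CH:4]=[CH2:5])O1.FC(F)C[CH:3]=[O:6]>>FC(F)C[C@H:3]([CH2:5][CH:4]=[CH2:1])[O:6][B:9]1OCCO1`. As drawn, from left to right, this step is an allylboration of an aldehyde. The boron reagent is `C1CO[B:9]([CH2:1][CH:4]=[CH2:5])O1`: B9 carries an allyl group through C1, a methylene carbon, and C4 links C1 to the terminal alkene carbon C5. B9 also carries two oxygens, and these belong to a five-membered ring closed by two methylene carbons. The aldehyde is `FC(F)C[CH:3]=[O:6]`: C3 carries one hydrogen and is double-bonded to O6. The remaining substituent on C3 is a methylene group, and the next carbon along the chain bears two fluorines and one hydrogen. Both reactants join into one molecule, `FC(F)C[C@H:3]([CH2:5][CH:4]=[CH2:1])[O:6][B:9]1OCCO1`. C5-C3 forms, and C3 becomes a stereocentre, drawn as one configuration, with a hydrogen, O6, C5 and the methylene group of the aldehyde chain on it. B9-O6 forms, and C1-B9 breaks. O6-C3 drops to a single bond, C5-C4 drops to a single bond, and C4-C1 rises to a double bond. The product carries three oxygens on B9, and its terminal alkene carbon is C1. A reaction energy is the difference between the separate, relaxed molecules of the two sides; electronic energies in the gas phase are used throughout; only the level of the energy changes: the geometries are those of B3LYP-D3(BJ)/def2-SVP. The reaction energy of this step is -46.4 kcal/mol at M06-2X/def2-TZVP, -43.6 kcal/mol at ωB97M-V/def2-TZVP, a shift of +2.8 kcal/mol. Over 98 counted steps of this class, the same change of level shifts the reaction energy by +2.6 kcal/mol in the median, by +2.1 kcal/mol to +3.1 kcal/mol in eight of ten; this step is among those counted and lies inside that span. On a further step of the class, add 2.6 kcal/mol to its reaction energy at M06-2X/def2-TZVP to estimate the one at ωB97M-V/def2-TZVP, usually to within 0.5 kcal/mol, that span's farthest reach from its median; that margin is on the change of level alone. Worked on this step, -46.4 kcal/mol plus 2.6 kcal/mol makes -43.8 kcal/mol; the calculation at ωB97M-V/def2-TZVP has -43.6 kcal/mol, a gap of 0.2 kcal/mol, inside the margin.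

How often such an estimate holds was counted on some computed cases of the class; for further cases it may hold less often.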